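In the reaction `Fc1cc(F)cc([C:3](=[O:4])[N-:2][N+:9]#[C:1]c2ccccc2)c1>>Fc1cc(F)cc(-[c:3]2[o:4][c:1](-c3ccccc3)[n:9][n:2]2)c1`, which groups sit at the reacting atoms, and which bonds between those atoms change?

As drawn, from left to right, this step is a ring closure of an N-acyl nitrile imine to a 1,3,4-oxadiazole.

The reactant is an open chain of five labelled atoms, running O4, C3, N2, N9, C1. C3 is a carbonyl carbon: it carries O4 by a double bond, N2 by a single bond, and a phenyl ring with two fluorine atoms, both meta to the ring carbon attached to C3. N2 bears a formal negative charge and no hydrogen. Its neighbour N9 bears a formal positive charge and is joined to C1 by a triple bond. C1 carries a plain phenyl ring and nothing else. The two formal charges stand on adjacent atoms, and the molecule is neutral overall. O4 and C1 are the two ends of the chain, with C3, N2 and N9 between them.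

One bond forms: C1-O4, which joins the two ends of the chain. No atom leaves, so the product is an isomer of the reactant. C3-O4 drops to a single bond. N2-C3 rises to a double bond. C1-N9, a triple bond in the reactant, is a double bond in the product when that is drawn with localised bonds. Both formal charges are gone.

What is new in the product is a five-membered ring of two carbons, two adjacent nitrogens and one oxygen. In it, C3 keeps the fluorinated ring and C1 the plain phenyl ring, each now bonded to O4 and to one nitrogen.

B3LYP-D3(BJ)/def2-SVP, gas phase, for energies, geometries and harmonic frequencies alike; in this class one molecule passes through the saddle point, and both barriers count from the reactant at its lowest located minimum. Zero-point energy is what a molecule's vibrations keep at absolute zero; a barrier takes in its change from starting point to saddle point. The barrier goes from 6.8 kcal/mol in electronic energy to 6.3 kcal/mol with zero-point energy: by -0.5 kcal/mol. Over 97 counted reactions of the class: a median of -0.4 kcal/mol, -0.5 kcal/mol to -0.3 kcal/mol for four in five. Taking 0.4 kcal/mol off the electronic barrier of each of these reactions gave the one with zero-point energy to within 0.1 kcal/mol in at least four cases in five: the margin to keep. What the median correction gives here, 6.4 kcal/mol, misses the computed 6.3 kcal/mol by 0.1 kcal/mol: inside the margin.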